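In `Fc1cc(F)cc([C:9](=[CH2:4])/[CH:6]=[CH:11]\[CH:7]=[CH:5]/[CH3:2])c1>>Fc1cc(F)cc(/[C:9]([CH3:4])=[CH:6]/[CH:11]=[CH:7]\[CH:5]=[CH2:2])c1`, the bond to be made is H2-C4 and the bond to be broken is H2-C2. As drawn, from left to right, this step is a [1,7]-sigmatropic hydrogen shift.

What is the reactant? It is an open chain of seven carbon atoms, C4, C9, C6, C11, C7, C5 and C2, in that sequence. Three double bonds alternate along it: C4-C9, C6-C11 and C5-C7. The last two of these are drawn cis.

What sits at the two reacting carbons? C2 is a methyl carbon attached to C5, and it bears H2 and two further hydrogens. C4 is a methylene end attached to C9. Neither carbon bears a substituent beyond its hydrogens.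

Where is the aryl ring? It stands on C9, the neighbour of C4, and it carries two fluorine atoms, each meta to the carbon joined to C9. C6, C11, C7 and C5 each bear one hydrogen.

Which bonds between carbons change? C2-C5, C7-C11 and C6-C9 each rise to a double bond. C5-C7, C11-C6 and C9-C4 each drop to a single bond.

What is new in the product, `[CH2:2]=[CH:5]/[CH:7]=[CH:11]\[CH:6]=[C:9](/[CH3:4])c1cc(F)cc(F)c1`? C4 is now a methyl carbon that bears the former H2, and C9 holds this methyl group and the aryl ring. C2 is now a methylene end on C5. The new C7-C11 double bond in the middle of the chain is drawn cis.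

Both barriers are electronic energies in the gas phase, counted from the reactant at its lowest located minimum, on geometries from B3LYP-D3(BJ)/def2-SVP. This step's barrier reads 19.7 kcal/mol at B3LYP-D3(BJ)/def2-SVP and 26.2 kcal/mol at ωB97M-V/def2-TZVP, a move by +6.5 kcal/mol. The class's own record, 151 steps computed alike: a median move of +6.5 kcal/mol, eight of ten from +5.7 kcal/mol to +7.3 kcal/mol: this step lies inside that span. A next step of this class computed alike: its barrier at B3LYP-D3(BJ)/def2-SVP plus the class's median, give or take 0.8 kcal/mol, is what to expect at ωB97M-V/def2-TZVP: it held in eight of ten or more of these steps. On this step itself 19.7 kcal/mol with the median added gives 26.2 kcal/mol, 0.0 kcal/mol from the 26.2 kcal/mol at ωB97M-V/def2-TZVP: within that allowance.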